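Which bonds have to be made and which broken, named by their atom labels, in the step `[CH2:4]=[CH:1][CH:7]=[CH2:3].C[CH:2]=[S:5]>>C[C@@H:2]1[CH2:4][CH:1]=[CH:7][CH2:3][S:5]1`?

As drawn, from left to right, this step is a hetero-Diels-Alder reaction of a diene with a thiocarbonyl compound.

Two bonds have to be made: C4-C2 forms between a diene end and the thiocarbonyl carbon, and C3-S5 forms between the other diene end and sulfur. No connection between two atoms is lost outright; what is lost is one bond of each drawn double bond. C4-C1 drops to a single bond, C7-C3 drops to a single bond and C2-S5 drops to a single bond, while C1-C7 rises to a double bond. On the left stand two molecules: the diene `[CH2:4]=[CH:1][CH:7]=[CH2:3]`, an open chain of four carbons, and the thiocarbonyl compound `C[CH:2]=[S:5]`. C3 and C4 are unsubstituted methylene ends, and C1 and C7 each carry one hydrogen. C2 carries a methyl group and one hydrogen, and S5 carries no substituent. On the right stands one molecule, `C[C@@H:2]1[CH2:4][CH:1]=[CH:7][CH2:3][S:5]1`, a six-membered ring of five carbons and one sulfur. In it C2 is a stereocentre, drawn in one configuration.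

In this class two molecules become one; for both reaction energies the reactant side's energy is taken off the product side's: a difference between the separate, relaxed molecules of the two sides; energies, geometries and harmonic frequencies alike come from B3LYP-D3(BJ)/def2-SVP, gas phase; ideal gases, 1 atm for each species, 298.15 K: so the free energies are defined; the entropy term is the step's change of entropy times minus the temperature, and entropy that is lost gives that term a plus sign. A correction of +17.8 kcal/mol leads from this step's reaction energy of -41.3 kcal/mol in electronic energy to -23.5 kcal/mol in free energy. Two molecules end as one, so free motion has turned into vibration: the entropy term alone comes to +14.3 kcal/mol; the remaining +3.5 kcal/mol of the correction comes from zero-point energy and thermal enthalpy. Across all classes, over 30,148 computed steps in which two molecules become one (none larger than 28 non-hydrogen atoms), the median of the corrections is +18.1 kcal/mol and four in five fall between +16.0 kcal/mol and +19.8 kcal/mol; so the rule by the count of molecules reads, for a step of no known class: its electronic reaction energy plus 18.1 kcal/mol, with 2.1 kcal/mol as the margin. That count is mostly of cycloadditions, though, and a whole class of any kind can lie outside its margin, often at about 15 kcal/mol. Taken by itself, this class has 160 counted steps with a median correction of +17.9 kcal/mol, and +16.9 kcal/mol to +18.9 kcal/mol holds four in five; this step's own correction lies inside that range. The class's own rule puts the reaction energy in free energy of a further step of the class at its electronic reaction energy plus 17.9 kcal/mol, margin 1.0 kcal/mol, that range's farthest reach from its median, which covers at least four in five of the counted steps; the margins told here describe the correction's spread, not the reaction energy's accuracy. For this step the count of molecules alone leads to -23.2 kcal/mol, the calculation to -23.5 kcal/mol: a gap of 0.3 kcal/mol, inside the count's margin of 2.1 kcal/mol. The class's rule yields -41.3 kcal/mol plus 17.9 kcal/mol, that is -23.4 kcal/mol, and leaves 0.1 kcal/mol to the computed -23.5 kcal/mol: inside the class's margin of 1.0 kcal/mol; the nearer estimate is the class's.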